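At the reactant end of the path, before any bond has started to change, two separate molecules are present. The reaction as drawn is `Fc1cc(F)cc([C:1]#[N+:9][S-:4])c1.C[C:7]#[C:5]Br>>C[c:7]1[c:1](-c2cc(F)cc(F)c2)[n:9][s:4][c:5]1Br`. The step drawn here, read from left to right, is a 1,3-dipolar cycloaddition of a nitrile sulfide to an alkyne.

The nitrile sulfide is `Fc1cc(F)cc([C:1]#[N+:9][S-:4])c1`. Its reacting chain runs C1, N9, S4: C1 is joined to N9 by a drawn triple bond, N9 carries a formal positive charge, and S4, bonded to N9 alone, carries a formal negative charge. C1 is the one atom of this chain with a substituent, a phenyl ring attached through one ring carbon. That ring holds two fluorine atoms, each meta to the attachment carbon, and its two ortho positions carry hydrogen. The alkyne is `C[C:7]#[C:5]Br`, with a drawn triple bond between C7 and C5. C7 bears a methyl group and C5 bears a bromine atom, so each alkyne carbon has one substituent and the two ends differ.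

Two bonds form, both between the partners. C1-C7 is a new bond joining the aryl-bearing end of the nitrile sulfide to the methyl-bearing alkyne carbon. S4-C5 is a new bond joining the sulfur end to the bromine-bearing alkyne carbon. No atom or group departs: the methyl group, the bromine atom and the difluorophenyl ring all stay on the carbons that carried them, and N9 stays bonded to both C1 and S4. C1-N9 and C7-C5, each drawn as a triple bond in the reactants, are ring bonds in the product, and neither of them breaks.

The product is `C[c:7]1[c:1](-c2cc(F)cc(F)c2)[n:9][s:4][c:5]1Br`, a five-membered ring of C7, C1, N9, S4 and C5 in that order, drawn with no formal charge. In it C1 carries the difluorophenyl ring, C7 the methyl group and C5 the bromine atom. Sulfur and nitrogen are neighbours in the ring, with S4 bonded to C5 and N9 bonded to C1. C7 stands between C1 and C5, so the methyl-bearing carbon is bonded to the aryl-bearing carbon on one side and to the bromine-bearing carbon on the other.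

Counted from the complex of the two partners, the energies are electronic, at B3LYP-D3(BJ)/def2-SVP in the gas phase; how far a bond has come is measured by the share made of its change in Wiberg bond order from end to end of the path. 18.0 kcal/mol up to the saddle point, -74.2 kcal/mol from end to end of the path. At the saddle point C1-C7 measures 2.41 Å (bond order 0.19) and S4-C5 measures 2.65 Å (bond order 0.24). At the saddle point the two forming bonds have come 18% of their way on the mean; its class, 205 steps computed alike, has a median of 18%, with eight of ten from 16% to 20%: this step lies inside that span. Halved at the median of their reaction energies, -75.4 kcal/mol, these steps show a median of 17% at the saddle points of the more downhill half and of 19% in the other half: in this class the bonds have come less far at the saddle points of the more downhill steps; this step is of the less downhill half. Its class beside two others computed alike, in the order of their median reaction energies; each gives that median and the median of how far the bonds have come at the saddle points: this step's class, 205 steps: -75.4 kcal/mol, 18%; a six-electron ring closure of a dienylketene to a cyclohexa-2,4-dienone, 94 steps: -28.2 kcal/mol, 28%; a [1,5]-sigmatropic shift of a silyl group around a cyclopentadiene ring, 152 steps: +1.4 kcal/mol, 51%. In this step's class the bonds have come within 2 points of the class's median in eight of ten or more of the steps: so much to allow for on a next step of the class; less far the more downhill that next step is. This step's reaction energy is better taken from ωB97M-V/def2-TZVP, which on the same geometries gives -84.2 kcal/mol. At ωB97M-V/def2-TZVP the median reaction energy for this step's class would be about -83 kcal/mol in place of -75.4 kcal/mol.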